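Which of the two new carbon-carbon bonds is actually under way at the transition state of this step?

Drawn out: `O=[C:5]=[C:6](F)F.CCCC[C:3]#[CH:1]>>CCCC[C:3]1=[CH:1][C:5](=O)[C:6]1(F)F`. As drawn, from left to right, this step is a [2+2] cycloaddition of a ketene with an alkyne to a cyclobutenone. Partner A is `O=[C:5]=[C:6](F)F`, which bears C5 and C6, and partner B is `[CH:1]#[C:3]CCCC`, which bears C1 and C3.

Reading the structures: C5 is the carbonyl carbon of partner A, and C6 next to it carries both fluorines. In partner B, C3 carries the butyl chain and C1 is the terminal alkyne carbon with its hydrogen. C6-C3 forms and C5-C1 forms. C6-C5 drops to a single bond, and C1-C3 goes from triple to double as drawn. The product is a four-membered ring. Open questions: do the two new bonds grow at one pace, or does one run ahead? Which partner hands electrons to the other? What does it cost to bend each one into shape?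

Start with the distances: the saddle point has 2.81 Å for C6-C3 and 1.98 Å for C5-C1 at the transition state. For scale, the finished ring has a C6-C3 distance of 1.52 Å at the product end of the path and a C5-C1 distance of 1.49 Å.

Now the bonding itself. Bond orders are Wiberg bond orders in the IAO basis and charges are IAO charges, at B3LYP-D3(BJ)/def2-SVP. The optimised saddle point carries a bond order of 0.07 for C6-C3 at the transition state and a bond order of 0.34 for C5-C1. In terms of progress, C6-C3 stands at 7% of its change in bond order, and C5-C1 stands at 32% of its change in bond order. Along the path C5-C1 changes before C6-C3. The path runs in two stages through a single transition state, with no minimum between them. Where does this point lie between the two ends? This is an early transition state. The motion across it is a single imaginary frequency of 321i cm-1, and C5-C1 makes up 95% of the stretching of the two forming bonds in the imaginary mode.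

Which way do the electrons go? Partner B has given up 0.23 e of charge at the transition state, and partner A has taken up 0.23 e of charge at the transition state. The frontier orbitals give the same direction of flow: the gap from the HOMO of partner B to the LUMO of partner A at B3LYP-D3(BJ)/def2-SVP, 4.5 eV, is smaller than the gap from the HOMO of partner A to the LUMO of partner B at B3LYP-D3(BJ)/def2-SVP, 7.6 eV.

On to energies. Note for later: what follows is electronic energy at ωB97M-V/def2-TZVP on geometries from B3LYP-D3(BJ)/def2-SVP in the gas phase, with each barrier counted from the complex of the two partners, wherever nothing else is named. What does the bending cost? The electronic distortion energy of partner A at B3LYP-D3(BJ)/def2-SVP in the gas phase, 13.7 kcal/mol, is larger than that of partner B, 2.6 kcal/mol. Against that stands an electronic interaction energy of -16.6 kcal/mol between the two distorted partners at the transition state at B3LYP-D3(BJ)/def2-SVP in the gas phase.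

How high is the climb? The calculation gives a barrier of 8.5 kcal/mol in electronic energy above the complex of the two partners at ωB97M-V/def2-TZVP//B3LYP-D3(BJ)/def2-SVP in the gas phase.

And where does the step end? At the far side of the saddle comes a -70.5 kcal/mol reaction energy in electronic energy between the minima at the two ends of the path at ωB97M-V/def2-TZVP//B3LYP-D3(BJ)/def2-SVP in the gas phase.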